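`C[C:2]1=[C:4]([NH2:1])[CH2:9]OC1`

C9-C2 forms and C9-C4 breaks in the step drawn as `C[C:2]1=[C:4]([NH2:1])[CH2:9]OC1>>C[C:2]1([C-:4]=[NH2+:1])CO[CH2:9]1`. What changes in this step is this: a carbon-carbon bond forms, a carbon-carbon bond breaks, a carbon-nitrogen single bond becomes a double bond and a carbon-carbon double bond becomes a single bond; the class of this step holds steps that start from one molecule, taken from a public data set and computed anew, that share one pattern of such changes with it. Membership goes by the changing bonds and by which of them share an atom, not by what else the molecule bears; the largest member has 10 non-hydrogen atoms.

The reactant is a neutral five-membered ring with one oxygen: going round it, C2, C4, C9, the oxygen and an unlabelled methylene carbon. C2 and C4 are the two ends of the ring's double bond. C2 carries a methyl group and C4 carries the amino group, N1. C9 is a methylene carbon, bound to C4 and to the ring oxygen. C4-C2 drops to a single bond and C4-N1 rises to a double bond. What is new in the product is a four-membered ring of C2, C9, the oxygen and the unlabelled methylene carbon. C2 now bears four carbons: the methyl group, the two ring carbons and C4, which stands outside the ring. C4 has two neighbours, C2 and N1, and carries a formal negative charge. N1 bears two hydrogens and a formal positive charge.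

Measured from the minimum at the reactant end of the path, the two barriers share one level, B3LYP-D3(BJ)/def2-SVP, which also gave geometries and harmonic frequencies; the gas counts as ideal, 1 atm, 298.15 K; in this class one molecule passes through the saddle point. Zero-point energy, thermal enthalpy and entropy all change on the way up; the first two changes, and minus the temperature times the third, make the electronic barrier a free energy of activation. In electronic energy the barrier is 83.2 kcal/mol, in free energy 80.8 kcal/mol: this step's correction comes to -2.4 kcal/mol. One molecule keeps its translation and nearly all its rotation: the entropy term alone comes to -0.1 kcal/mol. 110 steps of the class are counted: their median correction is -1.6 kcal/mol, and four of five run from -2.5 kcal/mol to -0.8 kcal/mol; this step's correction lies inside that range. Taking 1.6 kcal/mol off the electronic barrier of each of these steps gave the one in free energy to within 0.9 kcal/mol in at least four cases in five: the margin to keep. The rule's answer for this step is 81.6 kcal/mol, the calculated barrier 80.8 kcal/mol; they part by 0.8 kcal/mol: inside the margin.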